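`FC(F)(F)[C:4]1=[C:3](C(F)(F)F)[C@@:5]2(c3ccncc3)O[C@@H:1]1[CH:2]=[CH:8]2`

Look at the drawing with me and start with the groups. C5 carries a pyridyl ring, while C1 carries a hydrogen. C3 and C4 each carry a trifluoromethyl group and are joined by a double bond. C2 and C8 are joined by a double bond as well, and an oxygen bridges C1 and C5. You have this reaction in front of you: `FC(F)(F)[C:4]1=[C:3](C(F)(F)F)[C@@:5]2(c3ccncc3)O[C@@H:1]1[CH:2]=[CH:8]2>>FC(F)(F)[C:4]#[C:3]C(F)(F)F.c1cc(-[c:5]2o[cH:1][cH:2][cH:8]2)ccn1`. The step drawn here, read from left to right, is a retro-Diels-Alder loss of an alkyne from a 7-oxanorbornadiene to a furan.

Which bonds have to go? C5-C3 breaks and C1-C4 breaks. On the right of the arrow, C1, C2, C8, C5 and the oxygen form the furan ring, with the pyridyl group still on C5. C3 and C4 leave as the alkyne, each with its trifluoromethyl group.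

What should you expect from the structures alone? The forecaster expected one stage through a single transition state, with no diradical on the way. The forecaster reasoned that the pyridyl ring would stabilise developing radical or charge character at C5, and that C5-C3 would therefore run ahead of C1-C4. The forecaster reasoned that regaining the furan ring would release much energy, so it expected an early transition state close to the reactant. The forecaster also reasoned that the two trifluoromethyl groups and the restored furan ring would keep the barrier down.

Now turn to the calculation. Unless something else is named, an energy here is an electronic energy at B3LYP-D3(BJ)/def2-SVP in the gas phase, and a barrier is counted from the minimum at the reactant end of the path. By bond order is meant the Wiberg bond order in the IAO basis.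

Put your eye on C5-C3 and C1-C4: at 25% of the stretch of the path in which the bonds change the electronic energy at B3LYP-D3(BJ)/def2-SVP in the gas phase is 20.9 kcal/mol above the minimum at the reactant end of the path, with C5-C3 at 2.06 Å (bond order 0.59), C1-C4 at 1.69 Å (0.80).

Where does the transition state lie? The transition state comes at 48% of the stretch of the path in which the bonds change. On its position along the reaction, the blind forecast that the transition state would be early does not hold: judged by how far the bond changes have come at the transition state, 62% on average (under 40% early, over 60% late), the transition state is late; the per cent of the stretch says where it lies on the way, which is another measure.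

And where do the two bonds reach the middle of their change? C5-C3 reaches half of its change at 34% of the stretch of the path in which the bonds change, and C1-C4 reaches half of its change at 46% of that stretch. As to the sequence, the blind forecast that C5-C3 would change before C1-C4 along the path has the numbers leaning in its favour: they put C5-C3 ahead, though not by enough on every measure for a firm call. The forecast that the path would run in one stage holds: the path runs in one stage.

How high is the climb? The calculation gives a barrier in electronic energy above the minimum at the reactant end of the path at ωB97M-V/def2-TZVP//B3LYP-D3(BJ)/def2-SVP in the gas phase that comes to 35.9 kcal/mol. Beside it stands a barrier in electronic energy above the minimum at the reactant end of the path at B3LYP-D3(BJ)/def2-SVP in the gas phase that comes to 28.8 kcal/mol. The blind forecast of 24.0 kcal/mol for the barrier in electronic energy above the minimum at the reactant end of the path at B3LYP-D3(BJ)/def2-SVP in the gas phase came out 4.8 kcal/mol too low.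

Now look at C5-C3 and C1-C4 once more: at 49% of the stretch of the path in which the bonds change the electronic energy at B3LYP-D3(BJ)/def2-SVP in the gas phase is 28.7 kcal/mol above the minimum at the reactant end of the path, with C5-C3 at 2.34 Å (bond order 0.27), C1-C4 at 2.04 Å (0.42).

The point at 49% of that stretch is not the path's end: its energy stands 17.7 kcal/mol above the minimum at the product end of the path. The calculation finds an 11.0 kcal/mol reaction energy in electronic energy between the minima at the two ends of the path at B3LYP-D3(BJ)/def2-SVP in the gas phase. The forecaster's expectation that much energy would be released does not hold at this level: the step runs uphill between those minima.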